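`COCC(C)(C)[CH:6]=[O+:8][BH3-:7]`

Note to self: read the drawing first. C6 carries one hydrogen and a quaternary carbon with two methyl groups and a methoxymethyl group. C6 is double-bonded to O8, and O8 is bound to B7, which carries H7 and two further hydrogens. O8 has a formal positive charge and B7 a formal negative one. The step as drawn: `COCC(C)(C)[CH:6]=[O+:8][BH3-:7]>>COCC(C)(C)[CH2:6][O:8][BH2:7]`. The step drawn here, read from left to right, is a hydride shift from boron to carbon in the Lewis adduct of a borane and a carbonyl compound. On the right, the former H7 is bonded to C6 and both formal charges are gone. So the B7-H7 bond breaks, H7-C6 forms, and C6-O8 drops to a single bond.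

From the structures alone, one would expect an easy step. The forecaster reasoned that the boron-hydrogen bond was weak and hydridic. It reasoned that C6 carried substantial positive charge. It thought that the adduct already placed H7 close to C6. The forecaster assumed that the cyclic path would add some cost. The step should also release a great deal of energy. It reasoned that strong carbon-hydrogen and boron-oxygen bonds would replace a weaker boron-hydrogen bond and the carbon-oxygen pi bond. It expected the loss of charge separation to help as well.

Now for the height of the saddle point, and first the convention: what follows is electronic energy at ωB97M-V/def2-TZVP on geometries from B3LYP-D3(BJ)/def2-SVP in the gas phase wherever nothing else is named, with each barrier counted from the reactant at its lowest located minimum. The bare starting figure is a barrier of 13.2 kcal/mol in electronic energy above the reactant at its lowest located minimum at ωB97M-V/def2-TZVP//B3LYP-D3(BJ)/def2-SVP in the gas phase. The blind forecast of 7.0 kcal/mol for the barrier in electronic energy above the reactant at its lowest located minimum at ωB97M-V/def2-TZVP//B3LYP-D3(BJ)/def2-SVP in the gas phase came out 6.2 kcal/mol too low.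

Next I walk through the kinds of energy, one at a time. Vibrations enter first, with a barrier of 12.3 kcal/mol in electronic energy with zero-point energy above the reactant at its lowest located minimum at ωB97M-V/def2-TZVP//B3LYP-D3(BJ)/def2-SVP in the gas phase. Thermal terms come next, and the step shows a barrier of 12.0 kcal/mol in enthalpy above the reactant at its lowest located minimum at ωB97M-V/def2-TZVP//B3LYP-D3(BJ)/def2-SVP in the gas phase. Going from electronic energy to enthalpy at B3LYP-D3(BJ)/def2-SVP in the gas phase lowers the barrier, counted from the reactant at its lowest located minimum, by 1.2 kcal/mol. Free energy brings a barrier of 12.8 kcal/mol in free energy (harmonic, 1 atm) above the reactant at its lowest located minimum at ωB97M-V/def2-TZVP//B3LYP-D3(BJ)/def2-SVP in the gas phase. The other treatment of low modes brings a barrier of 12.7 kcal/mol in free energy (low modes after Grimme, 1 atm) above the reactant at its lowest located minimum at ωB97M-V/def2-TZVP//B3LYP-D3(BJ)/def2-SVP in the gas phase.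

Then the standard state. For a dissolved species, the standard state of a free energy is the reference concentration at which that free energy is quoted, in place of a reference pressure. On that footing, the harmonic route gives a barrier of 12.8 kcal/mol in free energy (harmonic, 1 M) above the reactant at its lowest located minimum at ωB97M-V/def2-TZVP//B3LYP-D3(BJ)/def2-SVP in the gas phase. The Grimme route gives a barrier of 12.7 kcal/mol in free energy (low modes after Grimme, 1 M) above the reactant at its lowest located minimum at ωB97M-V/def2-TZVP//B3LYP-D3(BJ)/def2-SVP in the gas phase.

Everything so far counts from the reactant at its lowest located minimum. The minimum at the reactant end of the path is a starting point of its own, and the calculation has a barrier of 13.2 kcal/mol in electronic energy above the minimum at the reactant end of the path at ωB97M-V/def2-TZVP//B3LYP-D3(BJ)/def2-SVP in the gas phase.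

Last, where the step leads. The path shows a reaction energy of -37.8 kcal/mol in electronic energy between the minima at the two ends of the path at ωB97M-V/def2-TZVP//B3LYP-D3(BJ)/def2-SVP in the gas phase. The geometry method shows a reaction energy of -37.3 kcal/mol in electronic energy between the minima at the two ends of the path at B3LYP-D3(BJ)/def2-SVP in the gas phase. The separate molecules show a reaction energy of -38.8 kcal/mol in electronic energy between the separate, relaxed molecules of the two sides at ωB97M-V/def2-TZVP//B3LYP-D3(BJ)/def2-SVP in the gas phase. The blind forecast of -30.0 kcal/mol for the reaction energy in electronic energy between the separate, relaxed molecules of the two sides at ωB97M-V/def2-TZVP//B3LYP-D3(BJ)/def2-SVP in the gas phase came out 8.8 kcal/mol too high.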